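`ClC(Cl)(Cl)[C:5]([O:3][C@H:6](Cc1ccccc1)[CH:4]=[CH2:2])=[NH:1]`

Six atoms make up the ring in which the bonds change at the saddle point, a chair of N1, C5, O3, C6, C4 and C2, and the reaction drawn through them is `ClC(Cl)(Cl)[C:5]([O:3][C@H:6](Cc1ccccc1)[CH:4]=[CH2:2])=[NH:1]>>ClC(Cl)(Cl)[C:5](=[O:3])[NH:1][CH2:2]/[CH:4]=[CH:6]\Cc1ccccc1`.

As drawn, from left to right, this step is a [3,3]-sigmatropic rearrangement of an allylic imidate to an amide (the Overman type).

Read the left side the way you read a bottle label. The carbon C5 carries a trichloromethyl group, a double bond to the nitrogen N1, which has one hydrogen, and a single bond to O3. O3 links on to C6, the stereocentre of the starting material. C6 holds one hydrogen, a benzyl group and the vinyl unit, in which C4 is the inner carbon with its one hydrogen and C2 is the methylene end.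

Now the right side, a secondary amide. C5 still holds the trichloromethyl group, but O3 is now its carbonyl oxygen and N1 sits on it by a single bond. N1 keeps its hydrogen and is joined to C2. From there the chain runs through C4 to C6 and on to the benzyl group. The double bond between C4 and C6 is drawn cis, with C2 and the benzyl group on the same side.

Go round the six atoms and count the changes. N1-C2 forms, and this is the new carbon-nitrogen bond. O3-C6 breaks, and the allylic carbon parts from oxygen. C5-O3 rises to a double bond, while N1-C5 drops to a single bond. C6-C4 rises to a double bond, while C4-C2 drops to a single bond. Oxygen and nitrogen have traded roles on C5, and the allyl unit is held through C2 on the right where it was held through C6 on the left. On the right C6 is an alkene carbon with one hydrogen and the benzyl group. The trichloromethyl group stays on C5 and the benzyl group stays on C6 from one side of the arrow to the other.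

A bond's progress is the share made of its change in Wiberg bond order from end to end of the path; the energies, electronic, in the gas phase, at B3LYP-D3(BJ)/def2-SVP, count from the minimum at the reactant end of the path.

The barrier comes to 31.1 kcal/mol, the reaction energy to -21.0 kcal/mol.

At the saddle point N1-C2 measures 2.25 Å (bond order 0.27) and O3-C6 measures 2.00 Å (bond order 0.35).

There the two forming and breaking bonds have come 44% of their way on the mean; in its class, 127 steps computed alike, the median is 45% and eight of ten lie between 41% and 47%: this step lies inside that span.

Cut in two at their median reaction energy, -20.0 kcal/mol, these steps part so: the more downhill half has its saddle points at a median of 44%, the other half at 46%: 2 points apart, the more downhill half the less far along, but step by step the tie is weak (a correlation of +0.46 between reaction energy and progress; under +0.50): in this class the two halves do not part clearly; this step is of the more downhill half.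

Three classes computed alike, in the order of their median reaction energies, each with that median and with the median of how far the bonds have come at its saddle points: 156 steps of the kind a 1,3-dipolar cycloaddition of a nitrile imine to an alkyne: -108.0 kcal/mol, 15%; this step's own class, 127 steps: -20.0 kcal/mol, 45%; 192 steps of the kind a 1,5-shift of an acyl group between the two oxygens of an enol ester of a 1,3-dicarbonyl compound: +0.3 kcal/mol, 50%.

Over the steps of this step's class the bond in N1-C2's place is the further along at the saddle point in 0 of every 100, the one in O3-C6's place in 94; in 6 the two are level or no call can be made; in this step O3-C6 is the further along.

A next step of this step's class has 4 points to allow for around the class's median: eight of ten or more of its steps keep within that.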